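`C/[N+:3]([CH2-:5])=[CH:6]\C.C[C:8]#[C:7]CO>>C[N:3]1[CH2:5][C:8](C)=[C:7](CO)[C@H:6]1C`

`C/[N+:3]([CH2-:5])=[CH:6]\C.CO[C:7]#[C:8]C>>CO[C:7]1=[C:8](C)[CH2:5][N:3](C)[C@H:6]1C`

The two reactions shown share their class: either one, taken from left to right as drawn, is a 1,3-dipolar cycloaddition of an azomethine ylide to an alkyne.

Same in both reactions: the azomethine ylide on the left-hand side, with N3 bearing a methyl group and the formal positive charge, C5 a methylene end with the formal negative charge, and C6 double-bonded to N3 and bearing a methyl group. Same too: the alkyne core, C7 triple-bonded to C8, with a methyl group on C8. The right-hand side of each member is one molecule, a five-membered ring of N3, C5, C8, C7 and C6. For both members, C6-C7 and C5-C8 are new bonds, C6-N3 drops to a single bond, and C7-C8 is triple on the left and double on the right, inside the ring. The formal charges on N3 and C5 are gone. The one changed group sits on C7, an atom whose bonds change, on both sides of each reaction. In the hydroxymethyl member it is attached through its methylene carbon, with its oxygen one atom away from C7. In the methoxy member it is attached through its oxygen, which is bonded directly to C7 and carries a methyl group.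

The same structures, those optimised at B3LYP-D3(BJ)/def2-SVP, are used at both levels; neither the kind of energy nor the medium changes: each number is an electronic reaction energy in the gas phase; either member's reaction energy is a difference between the separate, relaxed molecules of the two sides: right-hand side less left-hand side; lower means more negative or less positive, and a lower member is named only where the two differ by more than 1.0 kcal/mol.

For the reaction energy at B3LYP-D3(BJ)/def2-SVP the calculation returns -89.0 kcal/mol for the hydroxymethyl member and -94.6 kcal/mol for the methoxy member; the difference comes to 5.6 kcal/mol, and the lower value belongs to the methoxy member.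

The hydroxymethyl member has a reaction energy of -91.6 kcal/mol at ωB97M-V/def2-TZVP, the methoxy member one of -98.5 kcal/mol; the methoxy member's reaction energy is the lower of the two, by 6.9 kcal/mol.

The difference, the methoxy member's reaction energy less the hydroxymethyl member's, is what a formal exchange would cost or give: the methoxy member's reaction forwards together with the hydroxymethyl member's backwards.

From B3LYP-D3(BJ)/def2-SVP to ωB97M-V/def2-TZVP, -2.6 kcal/mol is the shift of the hydroxymethyl member's reaction energy and -3.9 kcal/mol that of the methoxy member's; the difference between the two changes by 1.3 kcal/mol, from -5.6 kcal/mol to -6.9 kcal/mol.

For 545 pairs from 374 reactions of the class, signs aside, the median is 3.6 kcal/mol for a reaction energy's shift and 0.8 kcal/mol for a difference's change, and 1.9 kcal/mol bounds the change in eight pairs out of ten; ranking is possible at B3LYP-D3(BJ)/def2-SVP for 468 pairs: at ωB97M-V/def2-TZVP the ranking comes out the same in 447, opposite in none, too close to call in 21; this pair is part of that count.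

Looking ahead to the next pair of this class, the difference at ωB97M-V/def2-TZVP can be put equal to the one at B3LYP-D3(BJ)/def2-SVP, a rule that is off by 1.9 kcal/mol or less eight times out of ten; the lower member stays the lower in 447 of 468 pairs that can be ranked; the 0.8 kcal/mol of a difference compares with 3.6 kcal/mol for a reaction energy on its own: at least double; what is measured is the change of level, not the error of either level.

Carried over unchanged, this pair's difference would be off by 1.3 kcal/mol, within the 1.9 kcal/mol allowed; and the methoxy member keeps the lower reaction energy from B3LYP-D3(BJ)/def2-SVP to ωB97M-V/def2-TZVP.

How often such an estimate holds was counted on some computed cases of the class; for further cases it may hold less often.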